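Look at the drawing first: `c1([C@H]2OC(=O)[C:5]([C@H]2CCCC)=[CH2:1])ccccc1.C[C:8](C)C>>c1cccc(c1)[C@@H]1[C@H](CCCC)[C:5]([CH2:1][C:8](C)(C)C)C(O1)=O`. What sits on the reacting atoms? C1 is a methylene carbon with a double bond to C5. C5 is bonded to the ring carbonyl carbon and to the ring carbon with the butyl chain. C8 is the radical carbon of the tert-butyl radical and carries three methyl groups. What has to change? C1-C8 forms and C1-C5 falls to a single bond. In the product the unpaired electron sits on C5.

The step is an attack of a carbon radical on the unsubstituted end of an alkene that bears a carbonyl group.

What would you forecast from these structures? The forecaster reasoned that the tert-butyl radical should be strongly nucleophilic. It expected the ester group to make the alkene electron-poor. Polar charge transfer from radical to alkene should therefore lower the barrier considerably. The transition state should be early, and the forecaster reasoned that the three methyl groups would keep the forming bond on the long side. It judged that the transition state should lie only slightly above the separated partners in electronic energy. The forecaster reasoned that tightening the partners would freeze soft modes and add to the free energy barrier.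

Now to the transition state: how long is C1-C8 there? The computed structure shows a C1-C8 separation of 2.36 Å at the saddle point. The forecast of 2.33 Å for C1-C8 is 0.03 Å shorter than the calculated value. And C1-C5? Three structures give C1-C5 measuring 1.32 Å at the path's reactant end, a C1-C5 distance of 1.35 Å at the transition state and a C1-C5 distance of 1.48 Å at the product end.

What is the barrier, then? Gas-phase free energy (298 K, 1 atm, low modes treated after Grimme) is meant, counted from the complex of both partners. Both energies and geometries were computed with OrbMol v2, which is a neural network potential. The computation shows a 3.3 kcal/mol barrier. The blind guess of 7.0 kcal/mol for the barrier lies 3.7 kcal/mol over the calculated value. And the balance of the step as a whole? For that you have a -23.7 kcal/mol reaction energy, between the path's two minima. Only one starting conformer and arrangement of the partners was followed. The potential imitates ωB97M-V in def2-TZVPD.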